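Here is the problem as it is set. Take the step `C[C:3]1(C)[C@H:9](C)[C@@:5]1(C)[C:8](=O)O>>C[C:3](C)([C:8](=O)O)/[C:5](C)=[CH:9]/C`, in which a cyclopropane carrying a carboxyl group becomes an open-chain alkene acid. How high is the barrier, and which of the two bonds to the carboxyl carbon, C3-C8 or C5-C8, is further along at the transition state? For the convention, energies are given in electronic energy at B3LYP-D3/TZVP in the gas phase, unless something else is named, and a barrier is counted from the reactant as the data set optimised it on its own. The saddle point and the energies, at B3LYP-D3/TZVP, come from the RGD1 data set, which assigned the saddle point to this reaction with a trained classifier and reports no path followed from it at a DFT level; ours, on the data set's geometries, are the bond orders and charges, at B3LYP-D3(BJ)/def2-SVP.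

Now the solution, and you begin with the drawn structures. The ring of the reactant is made of C3, C5 and C9. C3 bears two methyl groups, C9 a hydrogen and a methyl group, C5 a methyl group and the carboxyl carbon C8. What has to change? The ring bond C3-C9 breaks. C5-C8 breaks and C3-C8 forms, so the carboxyl group changes its neighbour. C5-C9 rises to a double bond. The reacting atoms C3, C8, C5 and C9 form a ring of four atoms at the transition state.

What would you guess with the structures alone? The forecaster pictured one motion with the carboxyl carbon bridging C3 and C5, bound partly to both. It reasoned that the two methyl groups on C3 should stabilise whatever deficiency develops there, so the rupture of C3-C9 was expected to be the more stretched of the two breaking bonds. The forecaster thought that a carboxyl carbon should migrate more readily than a plain alkyl group, since its carbonyl could take up electron density while bridging. The forecaster judged that breaking a ring bond while handing over a carbon group would be demanding all the same.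

How long are the bonds at the saddle point? The calculation gives 1.57 Å for C3-C8 and 1.58 Å for C5-C8 and 2.11 Å for C3-C9 at the transition state. On the ring bond: the forecast of 2.25 Å for C3-C9 was 0.14 Å too long, which counts as a hit. On the bond from which the carboxyl group departs: the forecast of 2.05 Å for C5-C8 was 0.47 Å too long.

Lengths alone do not tell you each bond's share of its change, and for that you need bond orders: by bond order is meant the Wiberg bond order in the IAO basis, by charge the IAO charge, at B3LYP-D3(BJ)/def2-SVP on the data set's geometries. The calculation gives a bond order of 0.81 for C3-C8 at the transition state and a bond order of 0.79 for C5-C8. The ring bond has a bond order of 0.42 for C3-C9, and its neighbour shows a bond order of 1.41 for C5-C9. On the shares of the two bonds to C8: C3-C8 has made 87% of its change in bond order, and C5-C8 has made 21% of its change in bond order. For the ring bond, C3-C9 has made 57% of its change in bond order. That answers the second question: at the transition state, C3-C8 is further along than C5-C8.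

How high is the saddle point? The calculation gives a 75.0 kcal/mol barrier in electronic energy at B3LYP-D3/TZVP in the gas phase (above the reactant as the data set optimised it on its own). On that height: the blind forecast of 52.0 kcal/mol for the barrier in electronic energy at B3LYP-D3/TZVP in the gas phase (above the reactant as the data set optimised it on its own) was 23.0 kcal/mol too low. And the two sides against each other? The calculation gives a reaction energy in electronic energy at B3LYP-D3/TZVP in the gas phase (between the molecules of the two sides, each as the data set optimised it on its own) that comes to -5.6 kcal/mol. For the way back it gives a reverse barrier of 80.6 kcal/mol in electronic energy at B3LYP-D3/TZVP in the gas phase (above the product as the data set optimised it on its own).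

The answer: a barrier of 75.0 kcal/mol in electronic energy at B3LYP-D3/TZVP in the gas phase (above the reactant as the data set optimised it on its own); C3-C8 further along than C5-C8 at the transition state.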